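Begin at the reactant end of the path, with two molecules and nothing yet taken on trust. The step as drawn is `C1CC1[N+:6](=[CH2:2])[O-:9].Fc1ccccc1[C:1]#[CH:4]>>Fc1ccccc1[C:1]1=[CH:4][CH2:2][N:6](C2CC2)[O:9]1`. As drawn, from left to right, this step is a 1,3-dipolar cycloaddition of a nitrone to an alkyne.

Read the left side with care. In `[CH2:2]=[N+:6]([O-:9])C1CC1` the methylene carbon C2 is double-bonded to N6, N6 carries the formal positive charge and a cyclopropyl ring, and O9 on N6 carries the formal negative charge. Check the labels on the other partner just as strictly. In `[CH:4]#[C:1]c1ccccc1F` C1 carries the fluorophenyl ring and is triple-bonded to C4, the terminal carbon with its hydrogen. On the right, `Fc1ccccc1[C:1]1=[CH:4][CH2:2][N:6](C2CC2)[O:9]1` holds a ring of five atoms. Walk round it: C1, C4, C2, N6, O9, and back to C1. Two bonds form, C2-C4 and O9-C1. C2-N6 drops to a single bond. C4-C1 is drawn triple on the left and double on the right. A drawn ring proves nothing about the route to it. The drawing leaves the timing of these bonds open, and the height of the climb too.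

Two conventions come next. What follows is electronic energy at B3LYP-D3(BJ)/def2-SVP in the gas phase, with each barrier counted from the complex of the two partners, wherever nothing else is named. By bond order is meant the Wiberg bond order in the IAO basis, by charge the IAO charge.

How far apart do C2 and C4 stand, and O9 and C1, at an opening point of the path? Once 4% of the stretch of the path in which the bonds change lies behind, the electronic energy at B3LYP-D3(BJ)/def2-SVP in the gas phase has come to 6.9 kcal/mol above the complex of the two partners; C2-C4 measures 2.60 Å (bond order 0.07), O9-C1 measures 2.61 Å (0.05).

Where on this stretch does the transition state lie? 35% of the stretch of the path in which the bonds change lies before the transition state. How far have the bond changes come there? Judged by how far the bond changes have come at the transition state, 31% on average (under 40% early, over 60% late), the transition state is early; the per cent of the stretch says where it lies on the way, which is another measure. And which of C2-C4 and O9-C1 has come further at that point? C2-C4 is further along than O9-C1 at the transition state.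

How high is that transition state? The calculation gives a barrier of 14.1 kcal/mol above the complex of the two partners, in electronic energy at B3LYP-D3(BJ)/def2-SVP in the gas phase. The same saddle point carries a barrier of 19.1 kcal/mol above the complex of the two partners, in electronic energy at ωB97M-V/def2-TZVP//B3LYP-D3(BJ)/def2-SVP in the gas phase.

Do C2-C4 and O9-C1 change together, or one after the other? Along the path C2-C4 changes before O9-C1. At which point of the stretch is each of them half changed? C2-C4 is half changed at 39% of the stretch of the path in which the bonds change, and O9-C1 is half changed at 68% of that stretch. Along the path the bonds change in one stage.

Past the transition state, what do C2-C4 and O9-C1 measure? Once 51% of the stretch of the path in which the bonds change lies behind, the electronic energy at B3LYP-D3(BJ)/def2-SVP in the gas phase has come to 8.9 kcal/mol above the complex of the two partners; C2-C4 measures 1.77 Å (bond order 0.73), O9-C1 measures 2.25 Å (0.34).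

The point at 51% of that stretch is not the path's end: its energy stands 50.2 kcal/mol above the minimum at the product end of the path. In the calculation the step has a reaction energy of -41.3 kcal/mol between the minima at the two ends of the path, in electronic energy at B3LYP-D3(BJ)/def2-SVP in the gas phase.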